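Let us begin at the board with what the forecaster could see: the structures, the bonds that change, the level and the medium. What it could not see is any number from the calculation. We write the step down as it stood in front of it: `F[C:1](=[CH:9]/[CH3:5])/[CH:3]=[CH:8]/c1ccccc1>>F/[C:1]([CH:9]=[CH2:5])=[CH:3]/[CH2:8]c1ccccc1`. As drawn, from left to right, this step is a [1,5]-sigmatropic hydrogen shift.

We read along the chain. C5 is the methyl carbon and carries H5. C5 is joined to C9, and C9 is doubly bound to C1, which carries the fluorine. C1 is singly bound to C3, and C3 is doubly bound to C8, which carries the phenyl ring. The drawing asks for one bond to break and one to form: H5-C5 breaks and H5-C8 forms. Along the chain, C5-C9 rises to a double bond and C1-C3 rises to a double bond. C9-C1 drops to a single bond and C3-C8 drops to a single bond. So the phenyl ring ends up on a carbon with four single bonds, and the far end of the chain becomes a methylene.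

Now the forecaster's reasoning. The forecaster reasoned that the reactant had its two double bonds conjugated with each other and with the phenyl ring. It reasoned that the product would lose the phenyl conjugation and trade an internal alkene for a terminal one. The step should then be clearly endergonic. That bias should push the transition state toward the product side. The forecaster expected the bond to C8 to have formed further than the bond to C5 had broken. It expected H5-C8 to be the shorter distance and H5-C5 the longer one. On the barrier, the forecaster argued that the chain would have to coil and give up some conjugation in the cyclic geometry. The endergonic character should add to that barrier. The forecaster concluded that the transition state would be late.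

Let us go to the calculation, and start with the two bonds to H5 at the ends of the path. The calculation gives an H5-C5 distance of 1.10 Å at the reactant end of the path, and the other terminus brings an H5-C8 distance of 1.10 Å at the product end of the path. Between them lies the transition state, where we read an H5-C8 distance of 1.42 Å at the transition state. The forecast of 1.36 Å for H5-C8 is 0.06 Å shorter than the calculated value and counts as a hit. The partner distance comes to an H5-C5 distance of 1.45 Å. The forecast of 1.48 Å for H5-C5 is 0.03 Å longer than the calculated value and counts as a hit.

What happens to the electrons on the way? Bond orders are Wiberg bond orders in the IAO basis and charges are IAO charges, at B3LYP-D3(BJ)/def2-SVP. The travelling hydrogen shows H5 with a charge of 0.14 e at the reactant end of the path and H5 with a charge of 0.14 e at the transition state. The carbon it departs from has C5 with a charge of -0.39 e at the reactant end of the path and C5 with a charge of -0.33 e at the transition state. The carbon that receives it has C8 with a charge of -0.12 e at the reactant end of the path and C8 with a charge of -0.19 e at the transition state.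

How far have the bonds come at the top of the path? For the hydrogen we find H5-C8 with a bond order of 0.47 and H5-C5 with a bond order of 0.44. Down the chain, the optimised structure has C5-C9 with a bond order of 1.41 and C1-C3 with a bond order of 1.45. The remaining pair stands at C9-C1 with a bond order of 1.38 and C3-C8 with a bond order of 1.30. Measured as a share of the way, H5-C8 has covered 50% of the way to its product bond order, and H5-C5 has covered 54% of the way to its product bond order. H5-C5 and H5-C8 are about equally far along at the transition state. The two forming and breaking bonds have made 52% of their change in bond order on average at the transition state. The path runs in one stage. On the position of the saddle along the path, the blind forecast that the transition state would be late does not hold: the transition state is central.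

That leaves the energies on the board. What follows is free energy (low modes after Grimme, 1 atm) at ωB97M-V/def2-TZVP on geometries from B3LYP-D3(BJ)/def2-SVP in the gas phase, with each barrier counted from the reactant at its lowest located minimum, wherever nothing else is named. Between the two ends of the step, the calculation places a 5.0 kcal/mol reaction energy in free energy (low modes after Grimme, 1 atm) between the reactant and the product, each at its lowest located minimum at ωB97M-V/def2-TZVP//B3LYP-D3(BJ)/def2-SVP in the gas phase. For the climb itself we write down a barrier of 39.3 kcal/mol in free energy (low modes after Grimme, 1 atm) above the reactant at its lowest located minimum at ωB97M-V/def2-TZVP//B3LYP-D3(BJ)/def2-SVP in the gas phase. The blind forecast of 38.0 kcal/mol for the barrier in free energy (low modes after Grimme, 1 atm) above the reactant at its lowest located minimum at ωB97M-V/def2-TZVP//B3LYP-D3(BJ)/def2-SVP in the gas phase lies 1.3 kcal/mol under the calculated value and counts as a hit.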